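The reactant `C/[CH:5]=[CH:6]/[CH2:1][O:2]/[CH:4]=[CH:3]\N1CCCC1` is an allyl vinyl ether with a substituent at each end of the reacting chain. The oxygen O2 links the methylene carbon C1 to the vinyl carbon C4. The partner of C4 in the double bond, C3, carries the nitrogen of a pyrrolidine ring, a saturated ring of five atoms. On the allyl side C1 is joined to C6, and C6 is doubly bonded to C5, which bears a methyl group. The product `C[C@@H:5]([CH:6]=[CH2:1])[C@@H:3](N1CCCC1)[CH:4]=[O:2]` has an aldehyde at C4 and a terminal vinyl group made of C6 and C1, while C3 and C5 have become neighbouring stereocentres. Reading the two drawings against each other, C3-C5 forms and O2-C1 breaks. Further, C4-O2 rises to a double bond, and so does C1-C6. In turn C3-C4 drops to a single bond, and C6-C5 does likewise. At the transition state the reacting atoms make up a ring of six atoms in a boat shape.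

From the structures alone, the forecaster expected a single passage through one transition state, with no intermediate on the way. The forecaster reasoned that the amino group makes C3 strongly nucleophilic (a mistake, as this donor instead raises the nucleophilicity of the far carbon, C4), and concluded that the carbon-carbon contact should develop before the oxygen lets go of C1. The same donor was thought to bring the barrier below that of an unsubstituted ether, whereas the boat arrangement should add a penalty for eclipsing and for the position of the methyl group on C5. The forecaster argued that bond making and bond breaking would both be partial at the saddle point and that the heat release would be moderate, so it expected the transition state to be central.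

Two conventions are needed for following the path. For the energies, barriers are counted from the minimum at the reactant end of the path; unless something else is named they are given in electronic energy, in the gas phase, at B3LYP-D3(BJ)/def2-SVP. For the bonds, by bond order is meant the Wiberg bond order in the IAO basis.

The place to look at on the way from the reactant end is the top of the profile, where both the ether bond and the new carbon-carbon contact can be inspected: 31% into the stretch of the path in which the bonds change, the electronic energy at B3LYP-D3(BJ)/def2-SVP in the gas phase stands at 20.6 kcal/mol above the minimum at the reactant end of the path; C3-C5 is 2.69 Å long (bond order 0.16), O2-C1 is 2.14 Å long (0.30). This point is the saddle point itself, and the climb to it comes out as a barrier of 20.6 kcal/mol in electronic energy above the minimum at the reactant end of the path at B3LYP-D3(BJ)/def2-SVP in the gas phase. A single-point energy on the same geometry yields a barrier of 31.0 kcal/mol in electronic energy above the minimum at the reactant end of the path at ωB97M-V/def2-TZVP//B3LYP-D3(BJ)/def2-SVP in the gas phase. On the height of the climb, the blind forecast of 25.0 kcal/mol for the barrier in electronic energy above the minimum at the reactant end of the path at B3LYP-D3(BJ)/def2-SVP in the gas phase lies 4.4 kcal/mol over the calculated value. Regarding the location of the saddle point, the blind forecast that the transition state would be central holds: judged by how far the bond changes have come, the transition state is central.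

What remains to be seen is how the two bonds stand at the product end of the stretch, where the aldehyde and the vinyl group are taking their drawn form: 98% into the stretch of the path in which the bonds change, the electronic energy at B3LYP-D3(BJ)/def2-SVP in the gas phase stands at 3.3 kcal/mol above the minimum at the reactant end of the path; C3-C5 is 1.73 Å long (bond order 0.81), O2-C1 is 2.92 Å long (0.00). As for the sequence of the two bonds, the blind forecast that C3-C5 would change before O2-C1 along the path does not hold: along the path C3-C5 lags behind O2-C1. The forecast that the path would run in one stage holds: the path has a single stage.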